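A: On seeing `CC1=CC=NC1(C)N` the forecaster thought of a four-electron ring closure. Take the labelled drawing, `CC1(N)[N:6]=[CH:9][CH:2]=[C:1]1C`. N6 is double-bonded to C9, C9 is single-bonded to C2, and C2 is double-bonded to C1. A saturated carbon with a methyl group and an amino group joins N6 and C1 on the other side of the five-membered ring.

B: And what has to happen to reach `CC1(N)[N:6]2[CH:9]=[CH:2][C:1]12C`?

A: C1-N6 forms across the ring. As drawn, C1-C2 drops to a single bond, C9-C2 rises to a double bond, and C9-N6 drops to a single bond. The product is a bicycle: a three-membered ring and a four-membered ring that share one edge.

B: How did the forecaster get from there to a barrier?

A: The forecaster reasoned that the existing ring would force the closure into the rotational mode that is unfavourable for a thermal process. It reasoned that the transition state would then have pronounced diradical character. The forecaster judged the fused small rings to be costly, and it thought that the conjugation of the imine with the alkene would be lost. A very endothermic step was therefore expected, and the barrier was expected to be large.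

B: And the look of the transition state?

A: The forecaster concluded that it should lie late and should look like the bicyclic product. The new bond was expected to be fairly short there already, yet it should still be longer than a full single bond between carbon and nitrogen.

B: Then the energies. What is the convention?

A: For this step, what follows is electronic energy at B3LYP-D3(BJ)/def2-SVP in the gas phase wherever nothing else is named, with each barrier counted from the minimum at the reactant end of the path. The climb to the saddle point comes out as a barrier of 77.0 kcal/mol in electronic energy above the minimum at the reactant end of the path at B3LYP-D3(BJ)/def2-SVP in the gas phase.

B: Against the guessed height?

A: The blind forecast of 62.0 kcal/mol for the barrier in electronic energy above the minimum at the reactant end of the path at B3LYP-D3(BJ)/def2-SVP in the gas phase came out 15.0 kcal/mol too low.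

B: What does the other end of the path cost?

A: The computed path ends with a 54.3 kcal/mol reaction energy in electronic energy between the minima at the two ends of the path at B3LYP-D3(BJ)/def2-SVP in the gas phase.

B: Now the geometry. Where is the new bond at the saddle point?

A: The optimised saddle point has a C1-N6 distance of 2.00 Å at the transition state. On that length, the forecast of 1.95 Å for C1-N6 came out 0.05 Å too short, which counts as a hit. For reference, the bicycle shows a C1-N6 distance of 1.52 Å at the product end of the path.

B: A distance is one gauge. What do the bond orders give, and how are they defined?

A: A word on definitions: by bond order is meant the Wiberg bond order in the IAO basis, by charge the IAO charge. The calculation finds C1-N6 with a bond order of 0.46 at the transition state, and C1-N6 has covered 44% of the way to its product bond order.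

B: The three ring bonds that shift?

A: They stand as C1-C2 with a bond order of 1.07, C9-C2 with a bond order of 1.53 and C9-N6 with a bond order of 1.30. As for the sequence, along the path the bonds change in one stage.

B: Do the charges on the two closing atoms move?

A: C1 carries 0.04 e on C1 at the reactant end of the path and 0.24 e on C1 at the transition state. N6 carries -0.33 e on N6 at the reactant end of the path and -0.47 e on N6 at the transition state.

B: That leaves the position of the saddle point along the path.

A: The blind forecast that the transition state would be late does not hold: the saddle point is central.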